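What sits on the atoms that react? The drawing has to answer that: `CC/C(=C\c1ccc(Cl)cc1)C(=O)/C=C/c1ccc([CH:6]=[O:3])cc1.CC1=C(C)N(C)[C:4]N1C.CO>>CC/C(=C\c1ccc(Cl)cc1)C(=O)/C=C/c1ccc([C@@H:6]([O-:3])[c:4]2n(C)c(C)c(C)[n+]2C)cc1.CO`. C6 is the aldehyde carbon of the substrate; it carries O3, one hydrogen and a benzene ring, and the opposite position of that ring bears a carbon-carbon double bond joined to the ketone. The tetramethylimidazolylidene is a five-membered ring. C4 lies between its two nitrogens, and each nitrogen bears a methyl group, as does each of the two remaining ring carbons. Methanol stands on both sides, drawn unchanged. The step is an addition of an N-heterocyclic carbene to an aldehyde, with methanol beside the oxygen.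

What has to change? Bonds are the matter now, and GFN2-xTB provided the bond orders, of Wiberg's kind. Comparing the two sides as drawn, C6-C4 forms and C6-O3 becomes single. In the product O3 carries a formal negative charge, and the ring carries a formal positive charge. The drawing leaves two questions open. How close do C6 and C4 stand at the transition state? And how much of its double bond has C6-O3 kept there?

The computed structure shows C6-C4 measuring 2.10 Å at the saddle, with a C6-C4 bond order of 0.36. The carbon-oxygen bond shows a C6-O3 bond order of 1.57. How does that carbon-carbon distance compare with the finished bond? The computed structure on the other side has C6-C4 measuring 1.53 Å at the path's end.

Energies are the last thing to ask for. The source of energies and geometries is a neural network potential, OrbMol v2. The potential stands in for ωB97M-V with def2-TZVPD. Electronic energies were corrected by a small network taught on similar steps at the potential's target DFT level. Throughout, barriers count from the minimum on the reactant side, as gas-phase free energy (298 K, 1 atm, Grimme's treatment of low modes); at the start of the path the molecules lie together as a single complex. How large is the barrier? The computation returns a 6.3 kcal/mol barrier. And the balance of the step? Computed, the step closes with an energy of reaction of -5.0 kcal/mol from the first minimum to the last, with the products still together as one complex. The barrier starts from a single arrangement and conformer of the partners, and a lower one may exist. Not drawn is a hydrogen bond at all three points, from a hydroxyl hydrogen of the methanol to O3. The thermal terms were taken from the uncorrected potential.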